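Start with the groups on the reacting atoms, as drawn in `CC(C)/[CH:1]=[S+:5]/[O-:2].CS[C:7](C)=[CH2:8]>>CS[C@:7]1(C)[C@H:1](C(C)C)[S:5][O:2][CH2:8]1`. In the first molecule, C1 carries an isopropyl group and one hydrogen. Next to it stands S5, with a formal positive charge, and S5 bears O2, with a formal negative charge. In the second molecule, C7 carries a methyl group and a methylthio group, while C8 is a methylene end.

Which bonds must change? On the right, C1-C7 and O2-C8 are new bonds, and a ring of five atoms closes through C1, S5, O2, C8 and C7. C7-C8 drops to a single bond, and C1-S5 drops to a single bond. As drawn, from left to right, this step is a 1,3-dipolar cycloaddition of a sulfine (a thiocarbonyl oxide) to an alkene. This sulfine has two forms, and this step starts from the one with the larger group on carbon across from the oxygen; its barrier and reaction energy count from that form alone.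

The saddle point and the minima on both sides were optimised at B3LYP-D3(BJ)/def2-SVP. Energies at B3LYP/6-31G(d) and B3LYP-D3(BJ)/6-31G(d) are single points on those structures. How high is the barrier at each of these levels, and what reaction energy does each give?

Begin with the level of the geometry. Unless something else is named, an energy here is an electronic energy at B3LYP-D3(BJ)/def2-SVP in the gas phase and a barrier is counted from the separated molecules. The path computed for this step runs through the exo saddle point. Endo and exo go by the alkene's methyl group here, and not by its thioether group. The calculation gives a barrier that comes to 12.4 kcal/mol above the separated molecules, in electronic energy at B3LYP-D3(BJ)/def2-SVP in the gas phase.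

What of the two single-point levels? The first yields a barrier that comes to 26.4 kcal/mol above the separated molecules, in electronic energy at B3LYP/6-31G(d)//B3LYP-D3(BJ)/def2-SVP in the gas phase. The second brings a barrier that comes to 13.7 kcal/mol above the separated molecules, in electronic energy at B3LYP-D3(BJ)/6-31G(d)//B3LYP-D3(BJ)/def2-SVP in the gas phase.

Now the reaction energies, from the separate reactants to the ring, in the same order of levels. The geometry's own level has a reaction energy of -39.0 kcal/mol between the separate, relaxed molecules of the two sides, in electronic energy at B3LYP-D3(BJ)/def2-SVP in the gas phase. The first single-point level yields a reaction energy of -24.3 kcal/mol between the separate, relaxed molecules of the two sides, in electronic energy at B3LYP/6-31G(d)//B3LYP-D3(BJ)/def2-SVP in the gas phase. The second brings a reaction energy of -36.7 kcal/mol between the separate, relaxed molecules of the two sides, in electronic energy at B3LYP-D3(BJ)/6-31G(d)//B3LYP-D3(BJ)/def2-SVP in the gas phase.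

One question remains: how far does each barrier lie from the one at the level of the geometry? From B3LYP-D3(BJ)/def2-SVP to B3LYP/6-31G(d)//B3LYP-D3(BJ)/def2-SVP the barrier, counted from the separated molecules, rises by 14.0 kcal/mol; both barriers are in electronic energy in the gas phase. For the remaining level, from B3LYP-D3(BJ)/def2-SVP to B3LYP-D3(BJ)/6-31G(d)//B3LYP-D3(BJ)/def2-SVP the barrier, counted from the separated molecules, rises by 1.3 kcal/mol; both barriers are in electronic energy in the gas phase. Outside that comparison, ωB97M-V/def2-TZVP, which benchmarks usually find more accurate, gives this step a barrier of 25.4 kcal/mol and a reaction energy of -29.2 kcal/mol on the same geometries.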